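`[Rh+2:1]<-1<-2<-3<-4(<-[cH]5[cH]4[cH]1[cH]2[cH-]35)([O:3]C(C(C)(C)C)=[O:5])<-[n:2]1c(-c2[cH:4]c(F)cc(c2)O)cc(NC(=O)C)nc1-n1c(C)cc(n1)C`

Next to the metal sit the groups you asked about: N2 of a six-membered ring with two nitrogens and, on the neighbouring carbon of that ring, a benzene ring bearing fluorine and hydroxyl, whose carbon C4 carries H4. The six-membered ring also carries an acetamide nitrogen and a dimethylpyrazole ring. Here is your step: `[Rh+2:1]<-1<-2<-3<-4(<-[cH]5[cH]4[cH]1[cH]2[cH-]35)([O:3]C(C(C)(C)C)=[O:5])<-[n:2]1c(-c2[cH:4]c(F)cc(c2)O)cc(NC(=O)C)nc1-n1c(C)cc(n1)C>>[Rh+2:1]1<-2<-3<-4<-5(<-[n:2]6c(-n7nc(cc7C)C)nc(cc6-c6cc(cc(F)[c:4]61)O)NC(=O)C)(<-[cH]1[cH]2[cH]5[cH-]4[cH]13)<-[O:3]=C(C(C)(C)C)[OH:5]`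

The step is a carbon-hydrogen cleavage at rhodium in which a bound carboxylate takes the hydrogen. At the start Rh1 bears cyclopentadienyl and pivalate. Behind both energies and geometries stands OrbMol v2 (a neural network potential). By the drawing, Rh1-C4 and H4-O5 form, and C4-H4 breaks. In the end drawing the carboxylate has become an acid that stays on Rh1 through its carbonyl oxygen O3, and Rh1, N2, two ring carbons and C4 make a five-membered ring.

What lies between C4 and Rh1 at the start? The drawing omits it, but at the start C4 is in contact with Rh1. What is the carboxylate doing at that point? The start is the form with one carboxylate arm free, and the cost of getting there from the chelate is left out. What charge does the whole carry? The complex is a singly charged cation, taken without a counterion.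

Now follow the atoms through the three points, beginning with the new bond to the metal. Rh1-C4 is 2.40 Å in the reactant form, 2.18 Å at the saddle point and 2.02 Å in the product form. Then watch the hydrogen on its way across. C4-H4 runs from 1.09 Å in the reactant form to 1.27 Å in the transition state, and H4-O5 is 1.38 Å at the saddle and 0.98 Å in the product form. The angle C4-H4-O5 measures 174° in the transition state, and the angle O3-Rh1-C4 is 97° at the transition state. O3 stays on Rh1 throughout. Rh1-O3 moves from 2.03 Å in the reactant form to 2.07 Å at the transition state and to 2.13 Å in the product form. The ring nitrogen N2 stays there too. The angle N2-Rh1-C4 passes from 77° at the saddle to 78° in the product form.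

Now the energies, beginning with where they come from. OrbMol v2 imitates ωB97M-V/def2-TZVPD; a small network trained at that level on similar steps corrected its electronic energies. Zero-point energy is left out of the electronic energies, and a hydrogen moves in this step. The scale is gas-phase electronic energy, from the first minimum. This step has a 5.6 kcal/mol barrier and 16.4 kcal/mol for the reverse step. One starting conformer stands behind the barrier. The end lies 10.8 kcal/mol below the start. The other steps of the cycle were left out.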